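Student: Which bonds have to be made and which broken in `COC(=O)[C:4](C#N)=[N+:2]=[N-:3].CO[C:6]#[CH:8]>>COC(=O)[C@@:4]1(C#N)[N:2]=[N:3][C:6](OC)=[CH:8]1`?

Tutor: Two bonds have to be made, C4-C8 and N3-C6, and what gives way on the other side is bond order: C4-N2 drops to a single bond, and C8-C6, a triple bond in the alkyne, is a double bond in the product. The step drawn here, read from left to right, is a 1,3-dipolar cycloaddition of a diazo compound to an alkyne. On the left stands the diazo compound, `COC(=O)[C:4](C#N)=[N+:2]=[N-:3]`. Its carbon C4 carries a methyl ester group and a cyano group and is double-bonded to N2, which has the formal positive charge, while the end nitrogen N3 has the formal negative charge. Beside it stands the alkyne, `[CH:8]#[C:6]OC`, in which C6 bears a methoxy group and C8 bears a hydrogen. On the right stands one molecule with no formal charges, `COC(=O)[C@:4]1(C#N)[CH:8]=[C:6](OC)[N:3]=[N:2]1`, built on a five-membered ring. The ring atoms, in sequence, are C4, N2, N3, C6 and C8, and the two nitrogens are joined by a double bond. C4 has four single bonds, to N2, to C8, to the ester carbon and to the cyano carbon, and the drawing marks it as a stereocentre.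

Both levels are run on one set of geometries, from B3LYP-D3(BJ)/def2-SVP; each reaction energy is taken between the separate, relaxed molecules of the two sides; all energies are electronic energies in the gas phase. From B3LYP/def2-SVP to B3LYP-D3(BJ)/def2-SVP this step's reaction energy goes from -42.8 kcal/mol to -49.4 kcal/mol; the shift is -6.6 kcal/mol. In this class, with 479 steps counted, the median shift is -7.3 kcal/mol, with eight of ten between -9.5 kcal/mol and -5.5 kcal/mol; among those counted, this step lies inside that span. With a further step of this class in hand, the class's rule gives that step's reaction energy at B3LYP-D3(BJ)/def2-SVP as the one at B3LYP/def2-SVP less 7.3 kcal/mol, with a margin of 2.2 kcal/mol, as far as that span reaches from the median; what the margin covers is the shift's spread among the counted steps, not the error of either level. Applied to this step, the rule turns -42.8 kcal/mol into -50.1 kcal/mol (less 7.3 kcal/mol); the calculation at B3LYP-D3(BJ)/def2-SVP has -49.4 kcal/mol; the two values lie 0.7 kcal/mol apart, inside the margin.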